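`COC(=O)[N-:6]/[N+:2](C)=[N:8]/C.CCO[C:5]#[CH:3]>>CCO[C:5]1=[CH:3][N:8](C)[N:2](C)[N:6]1C(=O)OC`

`C/[N:8]=[N+:2](\C)[N-:6]C(=O)C(F)(F)F.CCO[C:5]#[CH:3]>>CCO[C:5]1=[CH:3][N:8](C)[N:2](C)[N:6]1C(=O)C(F)(F)F`

The pair shown is made of two reactions of a single class: from left to right as drawn, a 1,3-dipolar cycloaddition of an azimine to an alkyne each time.

The single change between the two structures is the group on N6: the methoxycarbonyl member carries a methoxycarbonyl group there, the trifluoroacetyl member a trifluoroacetyl group. The left-hand side of each reaction holds two separate molecules. One is an open-chain azimine, with the three nitrogen atoms N8, N2 and N6 in a row, a double bond N8-N2, a positive formal charge on N2 and a negative formal charge on N6. The other is the alkyne, with a triple bond C3-C5, a hydrogen on C3 and an ethoxy group on C5. The right-hand side of each reaction holds one neutral molecule, built around a ring of five atoms: N8, N2, N6, C5 and C3. This ring contains two new bonds, N8-C3 and N6-C5. N8-N2 drops to a single bond, C3-C5 drops to a double bond, and the two formal charges are gone. The varied group stands directly on N6, an atom whose bonds change, on both sides: on the left-hand side at the negatively charged end of the chain, on the right-hand side on the ring atom bonded to C5. Each group joins N6 through its carbonyl carbon, and the part that differs, a methoxy group in one member and a trifluoromethyl group in the other, stands on that carbon, one atom further off.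

In the solvent model no structure is relaxed again: reactants and products stand as optimised in the gas phase; the four reaction energies are electronic energies, computed at B3LYP-D3(BJ)/def2-SVP; one definition serves both members: right-hand side less left-hand side, taken between the separate, relaxed molecules of the two sides; which member has the lower, that is the more negative, reaction energy is said only for differences above 1.0 kcal/mol. In the gas phase the reaction energy of the methoxycarbonyl member is -69.9 kcal/mol and that of the trifluoroacetyl member -67.3 kcal/mol, so that the methoxycarbonyl member lies 2.6 kcal/mol lower. The methoxycarbonyl member's reaction energy in a conductor-like polarizable continuum model of toluene amounts to -65.0 kcal/mol, the trifluoroacetyl member's to -62.5 kcal/mol; the methoxycarbonyl member's reaction energy is the lower of the two, by 2.5 kcal/mol. On paper, the trifluoroacetyl member's reaction forwards and the methoxycarbonyl member's backwards add up to an exchange, whose energy is the trifluoroacetyl member's reaction energy less the methoxycarbonyl member's. Between the gas phase and the conductor-like model of toluene the shifts in reaction energy are +4.9 kcal/mol for the methoxycarbonyl member, +4.8 kcal/mol for the trifluoroacetyl member: the difference goes from +2.6 kcal/mol to +2.5 kcal/mol, a change of 0.1 kcal/mol. The count for this class covers 570 pairs built from 377 reactions: by size, reaction energies shift by 3.7 kcal/mol in the median and differences change by 0.8 kcal/mol; eight in ten differences change by no more than 1.7 kcal/mol; 447 pairs can be ranked in the gas phase, and in the conductor-like model of toluene the ranking is unchanged in 423, reversed in none and lost, as too close, in 24; this pair was itself counted. On a further pair from this class, the difference in the conductor-like model of toluene can be put equal to the one in the gas phase, a rule that is off by 1.7 kcal/mol or less eight times out of ten; of the 447 ranked pairs the ranking survives in 423; for a single reaction energy the median shift is 3.7 kcal/mol, two times the difference's 0.8 kcal/mol or more; the counts compare one setting with the other and give no verdict on the continuum model. Held against that rule, this pair's difference changes by 0.1 kcal/mol, within the rule's 1.7 kcal/mol; and the methoxycarbonyl member keeps the lower reaction energy from the gas phase to the conductor-like model of toluene.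

How often such an estimate holds was counted on some computed cases of the class; for further cases it may hold less often.

On the same geometries the more reliable ωB97M-V/def2-TZVP gives gas-phase reaction energies of -68.9 kcal/mol for the methoxycarbonyl member and -65.2 kcal/mol for the trifluoroacetyl member.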